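`CS[C:6](=[S:8])[O:4][CH2:1][CH2:5]C(F)(F)C(F)(F)F`

The bonds to make and break, H5-S8, H5-C5 and C1-O4, are read off this drawing: `CS[C:6](=[S:8])[O:4][CH2:1][CH2:5]C(F)(F)C(F)(F)F>>CS[C:6]([SH:8])=[O:4].FC(F)(F)C(F)(F)[CH:5]=[CH2:1]`. The step drawn here, read from left to right, is a Chugaev elimination. On the left stands one molecule, a xanthate ester. Its C6 carries a methylthio group, a double bond to S8 and a single bond to O4. From O4 runs a chain of two methylene carbons: C1 is bonded to O4 and to C5, and C5 holds H5, one further hydrogen and a pentafluoroethyl group. On the right stand two molecules. H5 passes from C5 to S8, where H5-S8 forms, and C1-O4 breaks, which parts the chain from O4. In one product, O4-C6 rises to a double bond and C6-S8 drops to a single bond. Its C6 has three neighbours, the sulfur of the methylthio group, O4 and S8, and S8 is now a thiol sulfur bearing the former H5. The other product is a fluorinated alkene: C5-C1 rises to a double bond, C1 is a methylene end, and C5 holds one hydrogen and the pentafluoroethyl group. The reacting atoms H5, S8, C6, O4, C1 and C5 form a ring of six atoms at the transition state. The energies are electronic, in the gas phase; only the level of the energy changes: the geometries are those of B3LYP-D3(BJ)/def2-SVP; by reaction energy is meant the difference between the separate, relaxed molecules of the two sides. This step's reaction energy is 17.8 kcal/mol at B3LYP-D3(BJ)/def2-SVP and 13.6 kcal/mol at ωB97M-V/def2-TZVP: a shift of -4.2 kcal/mol. Over 148 counted steps of this class, the median shift is -2.2 kcal/mol and eight of ten fall between -3.2 kcal/mol and -0.7 kcal/mol; this step is among those counted and lies under that span. With a further step of this class in hand, take 2.2 kcal/mol off its reaction energy at B3LYP-D3(BJ)/def2-SVP to estimate the one at ωB97M-V/def2-TZVP, allowing 1.5 kcal/mol, that span's farthest reach from its median; such a margin covers the move from one level to the other and says nothing of the error left at the second. This step by the rule: 17.8 kcal/mol less 2.2 kcal/mol comes to 15.6 kcal/mol, against 13.6 kcal/mol at ωB97M-V/def2-TZVP, a gap of 2.0 kcal/mol, outside the margin.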